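What stands on the reacting atoms? In the azide `Clc1ccccc1[N:8]=[N+:3]=[N-:5]` the chain of three nitrogens has N8 bonded to a benzene ring, and that ring carries a chlorine on the carbon next to the one bearing N8. N3 is the middle nitrogen and N5 the terminal one, with no substituent. In the alkyne `FC(F)(F)OC[C:1]#[CH:7]` a triple bond joins C1 to C7. C7 bears only a hydrogen, while C1 bears the side chain, a methylene linked through oxygen to the trifluoromethyl group.

Which bonds can form? Each end of the azide must meet one end of the alkyne, and that can happen in two ways. The substituted carbon at terminal nitrogen path is drawn as `Clc1ccccc1[N:8]=[N+:3]=[N-:5].FC(F)(F)OC[C:1]#[CH:7]>>FC(F)(F)OC[c:1]1[n:5][n:3][n:8](-c2ccccc2Cl)[cH:7]1`: N8-C7 and N5-C1 form, and the product is `FC(F)(F)OCc1cn(-c2ccccc2Cl)nn1`. The substituted carbon at substituted nitrogen path is drawn as `Clc1ccccc1[N:8]=[N+:3]=[N-:5].FC(F)(F)OC[C:1]#[CH:7]>>FC(F)(F)OC[c:1]1[n:8](-c2ccccc2Cl)[n:3][n:5][cH:7]1`: N8-C1 and N5-C7 form, and the product is `FC(F)(F)OC[c:1]1[cH:7][n:5][n:3][n:8]1-c1ccccc1Cl`. Each product has a ring of five atoms, three nitrogens and two carbons. In the one, C7 stands between the carbon with the side chain and the nitrogen with the aryl ring. In the other, C1 and N8 are directly bonded, so side chain and aryl ring sit on neighbouring ring atoms.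

What could be expected from the structures alone? The forecaster pictured the ortho chlorine as making the aryl group effectively large where the side chain must approach. It reasoned that bonding C1 to N8 would put the side chain beside the chloroaryl ring and that this contact would carry a price. The forecaster thought that the pull of the trifluoromethoxy group might by itself favour bonding N5 to C7. It argued that this pull would be weak across the methylene and that avoiding the contact would outweigh it. The forecaster expected that the substituted carbon at terminal nitrogen path would have the lower barrier.

The setting, unless another is named: electronic energy, ωB97M-V/def2-TZVP//B3LYP-D3(BJ)/def2-SVP, the gas phase, with a barrier measured from the separated molecules. The blind forecast that the substituted carbon at terminal nitrogen path would have the lower barrier does not hold: the barrier in electronic energy above the separated molecules at ωB97M-V/def2-TZVP//B3LYP-D3(BJ)/def2-SVP in the gas phase on the substituted carbon at terminal nitrogen path, 15.8 kcal/mol, and that on the substituted carbon at substituted nitrogen path, 15.2 kcal/mol, are about the same.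

What do the two saddle points look like? The bond orders are of Wiberg's kind, in the IAO basis, at B3LYP-D3(BJ)/def2-SVP. Start with the path that joins C1 to N5. Its transition state shows lengths of 2.16 Å for N8-C7 and 2.18 Å for N5-C1 at the transition state of the substituted carbon at terminal nitrogen path. At the transition state of the substituted carbon at terminal nitrogen path, N8-C7 and N5-C1 are about equally far along, and the calculation assigns this structure a synchronicity of 0.99 at the transition state of the substituted carbon at terminal nitrogen path. On average the two forming bonds stand at 22% of their change in bond order at the transition state of the substituted carbon at terminal nitrogen path.

Now the path that joins C1 to N8. N8-C1 at the transition state of the substituted carbon at substituted nitrogen path, 2.25 Å, is longer than N5-C7, 2.07 Å. The same structure has a synchronicity of 0.89 at the transition state of the substituted carbon at substituted nitrogen path. On average the two forming bonds stand at 23% of their change in bond order at the transition state of the substituted carbon at substituted nitrogen path.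

How far apart do the two barriers stand? The barrier in electronic energy above the separated molecules at ωB97M-V/def2-TZVP//B3LYP-D3(BJ)/def2-SVP in the gas phase of the substituted carbon at substituted nitrogen path and that of the substituted carbon at terminal nitrogen path lie 0.6 kcal/mol apart, which counts as about the same. The substituted carbon at substituted nitrogen path and the substituted carbon at terminal nitrogen path lie too close to name a winner.

Where on the way from reactants to products do the saddle points stand? The transition state is early in both paths, and the mean share of their change in bond order that the two forming bonds have made at the transition state of the substituted carbon at terminal nitrogen path, 22%, and that at the transition state of the substituted carbon at substituted nitrogen path, 23%, are about the same.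

And how evenly do the new bonds share the work in each? In the calculation, the synchronicity at the transition state of the substituted carbon at terminal nitrogen path, 0.99, is larger than that at the transition state of the substituted carbon at substituted nitrogen path, 0.89.

What of the two ring products? The reaction energy in electronic energy between the separate, relaxed molecules of the two sides at ωB97M-V/def2-TZVP//B3LYP-D3(BJ)/def2-SVP in the gas phase on the substituted carbon at terminal nitrogen path, -76.2 kcal/mol, and that on the substituted carbon at substituted nitrogen path, -76.6 kcal/mol, are about the same.

One more pair of barriers comes from the method that built the geometries. The barrier in electronic energy above the separated molecules at B3LYP-D3(BJ)/def2-SVP in the gas phase on the substituted carbon at substituted nitrogen path, 9.8 kcal/mol, is lower than that on the substituted carbon at terminal nitrogen path, 10.9 kcal/mol.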